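`C[Si](C)(C)O[C:9]1=[CH:8][C:1](=O)[C@H:3]1C#N`

Here is the reaction, and as you read it keep four bonds in view, C1-C3, C1-C8, C9-C3 and C8-C9: `C[Si](C)(C)O[C:9]1=[CH:8][C:1](=O)[C@H:3]1C#N>>C[Si](C)(C)O/[C:9]([CH:8]=[C:1]=O)=[CH:3]\C#N`. As drawn, from left to right, this step is an electrocyclic ring opening of a cyclobutenone to a vinylketene.

Start on the left. What do you have in front of you? A four-membered ring that runs C1, C3, C9, C8 and back to C1, with a double bond between C8 and C9. What sits on each ring atom? C1 is the carbonyl carbon and bears a doubly bonded oxygen. C3 is the saturated ring carbon, a stereocentre as drawn, and it carries one hydrogen and the cyano group. C9 carries the trimethylsilyloxy group, joined through its oxygen, and C8 carries one hydrogen. The cyano group and the trimethylsilyloxy group therefore stand on neighbouring ring atoms, C3 and C9.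

Which bond has to go? C1-C3 breaks, and the ring opens. No bond forms between atoms that were apart; the other three bonds keep their atoms and change their order. C1-C8 rises to a double bond, C9-C3 rises to a double bond, and C8-C9 drops to a single bond.

What is new on the right? An open chain with a ketene unit: C1 now bears two double bonds, one to its oxygen and one to C8. C3 is no longer a stereocentre; it bears its hydrogen and the cyano group and is doubly bonded to C9. As drawn, the cyano group on C3 stands on the same side of that double bond as the trimethylsilyloxy group on C9.

On geometries from B3LYP-D3(BJ)/def2-SVP throughout: electronic energies in the gas phase, with barriers from the minimum at the reactant end of the path. -1.0 kcal/mol: by so much this step's barrier moves from B3LYP-D3(BJ)/def2-SVP, 14.6 kcal/mol, to B3LYP-D3(BJ)/def2-TZVP, 13.6 kcal/mol. Among the 91 steps of its class computed alike the median move is -1.4 kcal/mol; between -1.9 kcal/mol and -1.1 kcal/mol lie eight of ten: this step lies over the upper end of that span. The barrier at B3LYP-D3(BJ)/def2-SVP with the class's median added came within 0.5 kcal/mol of the barrier at B3LYP-D3(BJ)/def2-TZVP in eight of ten or more of these steps: allow for as much on a next step of the class. This step's own sum, 13.2 kcal/mol, misses its barrier at B3LYP-D3(BJ)/def2-TZVP by 0.4 kcal/mol: within the allowance.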